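`[CH:9]#[N+:6][NH-:5].Fc1ccc(C[C:4]#[CH:8])cc1`

The ring in which the bonds change has five atoms, C9, N6, N5, C8 and C4, and all of them can be found in the drawn reaction: `[CH:9]#[N+:6][NH-:5].Fc1ccc(C[C:4]#[CH:8])cc1>>Fc1ccc(C[c:4]2[cH:9][n:6][nH:5][cH:8]2)cc1`. As drawn, from left to right, this step is a 1,3-dipolar cycloaddition of a nitrile imine to an alkyne. Partner A is `[CH:9]#[N+:6][NH-:5]`, which bears N5, N6 and C9, and partner B is `[CH:8]#[C:4]Cc1ccc(F)cc1`, which bears C4 and C8.

Which bonds have to form? Two bonds form, C9-C4 and N5-C8, and the drawing shows none that breaks. C9-N6 and C4-C8 are both drawn triple in the reactants, and both lie inside the ring of the product. N6 bears the positive formal charge and N5 the negative one.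

What sits on the reacting atoms? C4 carries the methylene group that links it to the fluorinated benzene ring, while C8, C9 and N5 each carry one hydrogen. The two alkyne carbons thus differ, and that opens a question: do C9-C4 and N5-C8 come along equally at the transition state?

How long are the new bonds at the saddle point? The optimised structure, with a single imaginary frequency of 419i cm-1, has 2.32 Å for C9-C4 and 2.39 Å for N5-C8 at the transition state. Further on stand a C9-C4 distance of 1.42 Å at the product end of the path and an N5-C8 distance of 1.36 Å.

How far has each bond come? The bond orders are of Wiberg's kind, in the IAO basis and the charges are IAO charges, at B3LYP-D3(BJ)/def2-SVP. The bond order of C9-C4 at the transition state, 0.24, and that of N5-C8, 0.22, are about the same, and at the transition state, C9-C4 and N5-C8 are about equally far along. For the bonds already present, the same structure has a bond order of 2.13 for C9-N6 at the transition state, a bond order of 2.62 for C4-C8 and a bond order of 1.49 for N6-N5.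

Where between reactants and product does this point lie? On average the two forming bonds stand at 17% of their change in bond order, and the transition state is early. As for the whole path, the path has a single stage.

How high is the climb to this point? The setting, unless another is named: free energy (harmonic, 1 atm), ωB97M-V/def2-TZVP//B3LYP-D3(BJ)/def2-SVP, the gas phase, with a barrier measured from the complex of the two partners. In the calculation the step needs a barrier of 16.2 kcal/mol in free energy (harmonic, 1 atm) above the complex of the two partners at ωB97M-V/def2-TZVP//B3LYP-D3(BJ)/def2-SVP in the gas phase.

Does one partner hand electrons to the other? The frontier orbitals offer two pairings, one in each direction. The gap from the HOMO of partner A to the LUMO of partner B at B3LYP-D3(BJ)/def2-SVP, 5.9 eV, and the gap from the HOMO of partner B to the LUMO of partner A at B3LYP-D3(BJ)/def2-SVP, 6.0 eV, are about the same.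

What does it cost to bend each partner into its shape at the saddle point? The electronic distortion energy of partner B at B3LYP-D3(BJ)/def2-SVP in the gas phase, 6.5 kcal/mol, is smaller than that of partner A, 11.2 kcal/mol. The 11.2 kcal/mol of electronic energy to distort partner A, the 6.5 kcal/mol of electronic energy to distort partner B and the electronic interaction energy of -11.9 kcal/mol between them add up to the barrier of 5.8 kcal/mol in electronic energy above the separated molecules at B3LYP-D3(BJ)/def2-SVP in the gas phase.

Where does the step end? The path closes with a reaction energy of -96.8 kcal/mol in free energy (harmonic, 1 atm) between the minima at the two ends of the path at ωB97M-V/def2-TZVP//B3LYP-D3(BJ)/def2-SVP in the gas phase.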